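Which bonds have to break, and which become double, when `CC(C)O[C@@H:1]1[CH2:2][CH2:3][C:5]1=O>>CC(C)O[CH:1]=[C:5]=O.[CH2:2]=[CH2:3]` is read from left to right?

C1-C2 and C3-C5 break. The step drawn here, read from left to right, is a [2+2] cycloreversion of a cyclobutanone to a ketene and an alkene. The reactant, `CC(C)O[C@@H:1]1[CH2:2][CH2:3][C:5]1=O`, is a cyclobutanone: a four-membered carbon ring with a ketone oxygen on one ring carbon. In that ring, C5 is the carbonyl carbon, bonded to C1 and C3, while C1 is bonded to C2, and C2 to C3. C1 carries one hydrogen and an isopropoxy group through its oxygen, and it is a stereocentre as drawn. C2 and C3 are methylene carbons. Two molecules stand on the product side. In the ketene `CC(C)O[CH:1]=[C:5]=O`, C1-C5 rises to a double bond, which gives C5 two double bonds, one to C1 and one to its oxygen. In ethene, `[CH2:2]=[CH2:3]`, C2-C3 rises to a double bond.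

The geometries come from B3LYP-D3(BJ)/def2-SVP and stay the same at both levels; reaction energies are differences between the separate, relaxed molecules of the two sides; electronic energies in the gas phase are used throughout. This step's reaction energy is 36.8 kcal/mol at M06-2X/def2-TZVP and 38.9 kcal/mol at ωB97M-V/def2-TZVP: a shift of +2.1 kcal/mol. Among the 53 steps counted for this class, the median shift is +2.3 kcal/mol and eight of ten fall between +2.0 kcal/mol and +2.7 kcal/mol; among those counted, this step lies inside that span. Given a further step of the class, the estimate of the reaction energy at ωB97M-V/def2-TZVP is the value at M06-2X/def2-TZVP plus 2.3 kcal/mol, usually to within 0.4 kcal/mol (how far that span reaches from its median); the margin is on the shift between the two levels alone, not on how accurate either level is. For this step the rule yields 36.8 kcal/mol plus 2.3 kcal/mol, that is 39.1 kcal/mol, where ωB97M-V/def2-TZVP gives 38.9 kcal/mol; the two values lie 0.2 kcal/mol apart, inside the margin.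

How often such an estimate holds was counted on some computed cases of the class; for further cases it may hold less often.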